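`CCC(=O)C(C)(C)[c:8]1[n:3][s:4][c:7](=O)[o:6]1>>CCC(=O)C(C)(C)[C:8]#[N+:3][S-:4].O=[C:7]=[O:6]`

`CC(C)(C=O)[c:8]1[n:3][s:4][c:7](=O)[o:6]1>>CC(C)(C=O)[C:8]#[N+:3][S-:4].O=[C:7]=[O:6]`

The two reactions drawn here belong to one class: read from left to right, each is a loss of carbon dioxide from a 1,3,4-oxathiazol-2-one to a nitrile sulfide.

The propanoyl member and the formyl member share the same reacting core. Each reactant carries a five-membered ring of two carbons, a nitrogen, a sulfur and an oxygen. Its atoms run C8, N3, S4, C7, O6 and back to C8, and C7 also bears an exocyclic carbonyl oxygen. In both members, two ring bonds break: C8-O6 and S4-C7. No new bond joins atoms that stood apart in the reactant. Of the bonds that remain, C8-N3 rises to a triple bond and C7-O6 rises to a double bond. Outside the ring, C8 is attached to a quaternary carbon that bears two methyl groups and an acyl group. The one change lies in this acyl group: the propanoyl member has an ethyl group on the acyl carbonyl carbon, and the formyl member has a hydrogen there. The acyl group sits next to C8, one atom removed from it, on the quaternary carbon. The products in each member are a nitrile sulfide, with the chain C8, N3, S4 carrying a formal positive charge on N3 and a formal negative charge on S4, and carbon dioxide, built from C7, O6 and the exocyclic oxygen.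

For either member a barrier is the height above the reactant at its lowest located minimum; which barrier is the lower is said only for gaps over 1.0 kcal/mol; the level B3LYP-D3(BJ)/def2-SVP and the gas phase apply to every barrier here; both kinds of energy rest on the geometries computed at B3LYP-D3(BJ)/def2-SVP, and the harmonic frequencies are computed there too; to get the zero-point-corrected energy, the harmonic vibrations' zero-point energy is added to the electronic energy.

The barriers in electronic energy are 31.9 kcal/mol for the propanoyl member and 33.1 kcal/mol for the formyl member: the two lie 1.2 kcal/mol apart, and the propanoyl member has the lower barrier.

In the zero-point-corrected energy the calculation gives 29.9 kcal/mol for the propanoyl member and 31.1 kcal/mol for the formyl member; the gap is 1.2 kcal/mol, and the lower barrier is the propanoyl member's.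

The change from electronic energy to the zero-point-corrected energy moves the propanoyl member's barrier by -2.0 kcal/mol and the formyl member's by -2.0 kcal/mol: taken as the formyl member's barrier less the propanoyl member's, the gap is +1.2 kcal/mol before the change and after, the same to the tenth.

Taking the counted pairs of the class together, 189 pairs of 157 reactions, a single barrier moves by a median of 2.1 kcal/mol, the gap of a pair by a median of 0.1 kcal/mol, signs left aside; eight of ten gaps stay within 0.1 kcal/mol; among the 73 pairs with a called gap in electronic energy the order is the same in the zero-point-corrected energy for 69, the other way round for none and too close to call for 4; this pair is one of those counted.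

As for a further pair of this class, the gap in electronic energy carries over to the zero-point-corrected energy as it is, within 0.1 kcal/mol in eight cases of ten; against a gap's 0.1 kcal/mol, a barrier's own median move is 2.1 kcal/mol: twice as much or more; how true the harmonic treatment is lies outside these numbers.

With 0.0 kcal/mol, the move of this pair's gap lies within the allowance of 0.1 kcal/mol; the propanoyl member has the lower barrier in electronic energy and in the zero-point-corrected energy alike: the order holds.

How often such an estimate holds was counted on some computed cases of the class; for further cases it may hold less often.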